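The forecaster could see the drawn structures and the bonds that change, and it could see no number of the calculation. The reaction as drawn is `C/[N+:8]([CH2-:10])=[CH:1]/[C:9](C)=[O:4].C[C:2]#[C:6]CO>>C[N:8]1[CH2:10][C:6](CO)=[C:2](C)[C@H:1]1[C:9](C)=[O:4]`.

The step drawn here, read from left to right, is a 1,3-dipolar cycloaddition of an azomethine ylide to an alkyne.

Partner A is `[CH2-:10]/[N+:8](C)=[CH:1]\[C:9](C)=[O:4]`, which bears C1, O4, N8, C9 and C10, and partner B is `C[C:2]#[C:6]CO`, which bears C2 and C6. C1 carries the acetyl group and C10 is a methylene end. C2 carries a methyl group and C6 a hydroxymethyl group. Two bonds form, C1-C2 and C10-C6. The product is drawn with a five-membered ring that holds a double bond in place of the former triple bond and a single bond in place of the former C1-N8 double bond.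

What distances should the forming bonds have at the transition state? The forecaster reasoned that C10 carried most of the negative charge and was the more nucleophilic end of the ylide. The forecaster expected C1 to be less electron rich because the acetyl group would delocalize charge onto O4. C10-C6 should be the shorter of the two forming bonds at the transition state. The forecaster reasoned that both distances should be on the long side because both partners carried substituents on the bonding carbons.

How high should the barrier be? The forecaster thought that the acetyl group stabilised the dipole and that the alkyne was unactivated. It concluded that the electronic barrier should be moderate. Bringing two molecules together should add an entropic cost to the free energy.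

Where should the saddle point lie along the path? The forecaster expected a strongly exergonic step, since two new single bonds and a ring would replace two pi bonds. It concluded that the transition state should lie early, with long forming bonds.

Now the calculation on C1-C2. The optimised structure has a C1-C2 distance of 2.57 Å at the transition state, with a C1-C2 distance of 1.51 Å at the product end of the path for comparison. The blind forecast of 2.45 Å for C1-C2 at the transition state came out 0.12 Å too short, which counts as a hit.

The same saddle point has a C10-C6 distance of 2.23 Å, beside a C10-C6 distance of 1.51 Å at the product end of the path. The blind forecast of 2.20 Å for C10-C6 at the transition state came out 0.03 Å too short, which counts as a hit.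

How high is the climb? What follows is free energy (harmonic, 1 M) at ωB97M-V/def2-TZVP on geometries from B3LYP-D3(BJ)/def2-SVP in the gas phase, with each barrier counted from the separated molecules, wherever nothing else is named. The saddle point sits at a barrier of 2.2 kcal/mol above the separated molecules, in electronic energy at B3LYP-D3(BJ)/def2-SVP in the gas phase. Level after level on the same structures (the saddle point and the minima on both sides, from B3LYP-D3(BJ)/def2-SVP), the barrier in free energy (harmonic, 1 M) above the separated molecules in the gas phase reads 15.3 kcal/mol at B3LYP-D3(BJ)/def2-SVP, 14.4 kcal/mol at B3LYP-D3(BJ)/6-31G(d), 19.8 kcal/mol at B3LYP-D3(BJ)/def2-TZVP, 18.1 kcal/mol at PBE0-D3(BJ)/def2-TZVP and 19.8 kcal/mol at ωB97M-V/def2-TZVP. The blind forecast of 24.0 kcal/mol for the barrier in free energy (harmonic, 1 M) above the separated molecules at ωB97M-V/def2-TZVP//B3LYP-D3(BJ)/def2-SVP in the gas phase came out 4.2 kcal/mol too high.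

What does the whole step come to? The calculation has a reaction energy that comes to -55.0 kcal/mol between the separate, relaxed molecules of the two sides, in free energy (harmonic, 1 M) at ωB97M-V/def2-TZVP//B3LYP-D3(BJ)/def2-SVP in the gas phase.

What does it cost to bring the partners into shape for the saddle point? Partner A takes on an electronic distortion energy of partner A of 9.5 kcal/mol at B3LYP-D3(BJ)/def2-SVP in the gas phase. Partner B takes on an electronic distortion energy of partner B of 11.6 kcal/mol at B3LYP-D3(BJ)/def2-SVP in the gas phase. Against these stands an electronic interaction energy of -18.8 kcal/mol between the two distorted partners at the transition state at B3LYP-D3(BJ)/def2-SVP in the gas phase.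

Which way do electrons run between the partners? Partner A has the HOMO of partner A at -5.2 eV at B3LYP-D3(BJ)/def2-SVP and the LUMO of partner A at -1.3 eV at B3LYP-D3(BJ)/def2-SVP. Partner B has the HOMO of partner B at -7.0 eV at B3LYP-D3(BJ)/def2-SVP and the LUMO of partner B at 0.7 eV at B3LYP-D3(BJ)/def2-SVP. The gap from the HOMO of partner A to the LUMO of partner B at B3LYP-D3(BJ)/def2-SVP, 5.9 eV, and the gap from the HOMO of partner B to the LUMO of partner A at B3LYP-D3(BJ)/def2-SVP, 5.7 eV, are about the same. Then the charge itself. By bond order is meant the Wiberg bond order in the IAO basis, by charge the IAO charge, at B3LYP-D3(BJ)/def2-SVP. Partner A has given up 0.07 e of charge at the transition state, and partner B has taken up 0.07 e of charge at the transition state.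

How far has each bond changed at the saddle point? Its structure carries C1-C2 with a bond order of 0.19 at the transition state and C10-C6 with a bond order of 0.31. Of the bonds already present, it has C2-C6 with a bond order of 2.48 and C10-N8 with a bond order of 1.37. On the acetyl side stand C1-C9 with a bond order of 1.18 and C9-O4 with a bond order of 1.67. C1-C2 has covered 19% of the way to its product bond order, and C10-C6 has covered 30% of the way to its product bond order. Along the path the bonds change in one stage, with a synchronicity of 0.77 at the transition state. The two forming bonds have made 24% of their change in bond order on average at the transition state. The blind forecast that the transition state would be early holds: the saddle point is early.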